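What does the step `COc1ccc([C:7]#[N+:8][CH2-:1])cc1.c1coc([C:9]#[CH:4])n1>>COc1ccc([C:7]2=[N:8][CH2:1][CH:4]=[C:9]2c2ncco2)cc1` make and lose in bonds, where does it stand in its class, and what margin belongs to a further step of that class? The new bonds are C7-C9 and C1-C4, and C9-C4 is drawn triple on the left and double on the right. As drawn, from left to right, this step is a 1,3-dipolar cycloaddition of a nitrile ylide to an alkyne. Two molecules stand on the left. The nitrile ylide `[CH2-:1][N+:8]#[C:7]c1ccc(OC)cc1` is a chain of C7, N8 and C1. C7 carries a benzene ring with a methoxy group para to it, and C7 is triply bonded to N8, which bears a formal positive charge. N8 is singly bonded to C1, a methylene end with a formal negative charge. The alkyne `[CH:4]#[C:9]c1ncco1` is terminal: C4 carries one hydrogen, and C9 carries an oxazole ring, attached at the ring carbon between the ring oxygen and the ring nitrogen. One molecule stands on the right, `COc1ccc([C:7]2=[N:8][CH2:1][CH:4]=[C:9]2c2ncco2)cc1`, with a formal charge on none of its atoms. It holds a new five-membered ring with one nitrogen atom. The atoms of that ring, in order, are C7, N8, C1, C4 and C9, with C7 doubly bonded to N8. C1 is a methylene group between N8 and C4, C4 carries one hydrogen, C7 carries the methoxy-bearing benzene ring, and C9 carries the oxazole ring. The comparison is of electronic energies in the gas phase; one set of geometries, optimised at B3LYP-D3(BJ)/def2-SVP, serves both levels; a reaction energy is the difference between the separate, relaxed molecules of the two sides. This step's reaction energy is -85.5 kcal/mol at B3LYP/def2-SVP and -93.3 kcal/mol at B3LYP-D3(BJ)/def2-SVP; the shift is -7.8 kcal/mol. Within the class, over 296 counted steps, the shift has a median of -7.3 kcal/mol, eight of ten from -9.4 kcal/mol to -5.8 kcal/mol; this step, one of those counted, lies inside that span. With a further step of this class in hand, the class's rule gives that step's reaction energy at B3LYP-D3(BJ)/def2-SVP as the one at B3LYP/def2-SVP less 7.3 kcal/mol; 2.1 kcal/mol is the margin (how far that span reaches from its median); such a margin covers the move from one level to the other and says nothing of the error left at the second. Applied to this step, the rule turns -85.5 kcal/mol into -92.8 kcal/mol (less 7.3 kcal/mol); at B3LYP-D3(BJ)/def2-SVP the calculation gives -93.3 kcal/mol, 0.5 kcal/mol away, inside the margin.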